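The question is which bonds change in `COc1ccc([S@:9]([CH2:6][CH3:2])=[O:4])cc1>>[CH2:2]=[CH2:6].COc1ccc([S:9][OH:4])cc1`, and what barrier this step has.

As drawn, from left to right, this step is a sulfoxide syn elimination.

H2-O4 has to be made, H2-C2 and C6-S9 have to be broken, C2-C6 rises to a double bond, and O4-S9 drops to a single bond. All five changes belong to the same step, and one molecule gives two.

The reactant `[CH3:2][CH2:6][S@:9](=[O:4])c1ccc(OC)cc1` is a neutral sulfoxide, with no formal charge drawn on any atom. Its sulfur, S9, carries three groups as drawn: the oxygen O4, joined to it by a double bond; an ethyl group, attached through its methylene carbon C6; and a six-membered benzene ring. The drawing gives S9 a defined configuration. The ring bears a methoxy group para to S9, and neither the ring nor the methoxy group has a labelled atom among the reacting ones. C6 carries two hydrogens beside its bonds to S9 and C2. C2, the methyl carbon at the end of the ethyl group, carries H2 and two further hydrogens. Both carbons of the ethyl group bear hydrogen and no other substituent. O4 is bonded to S9 alone in the reactant, and it stays on S9 throughout.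

The product side consists of ethene `[CH2:2]=[CH2:6]`, with its new double bond C2-C6 and two hydrogens on each carbon, and the sulfenic acid `COc1ccc([S:9][OH:4])cc1`, in which O4 now bears the former H2 and S9 bears the ring and O4.

Both barriers are electronic energies in the gas phase, counted from the reactant at its lowest located minimum, on geometries from B3LYP-D3(BJ)/def2-SVP.

From B3LYP-D3(BJ)/def2-SVP to B3LYP-D3(BJ)/def2-TZVP this step's barrier goes from 24.3 kcal/mol to 31.2 kcal/mol: by +6.9 kcal/mol.

For that change the class's median is +6.5 kcal/mol over 60 steps computed alike; eight of ten lie between +5.7 kcal/mol and +7.4 kcal/mol; this step lies inside that span.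

The barrier at B3LYP-D3(BJ)/def2-SVP with the class's median added came within 0.9 kcal/mol of the barrier at B3LYP-D3(BJ)/def2-TZVP in eight of ten or more of these steps: allow for as much on a next step of the class.

For this step too the sum came within the allowance: 30.8 kcal/mol, 0.4 kcal/mol from its barrier at B3LYP-D3(BJ)/def2-TZVP; taken as it is, the barrier at B3LYP-D3(BJ)/def2-SVP misses that at B3LYP-D3(BJ)/def2-TZVP by 6.9 kcal/mol; this step is itself among the 60 steps counted.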